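Start with what hangs on the reacting atoms, the way you would size up two bottles on the shelf. In `O=C(C(F)(F)F)[C:4]#[N+:1][S-:8]` the carbon C4 carries a carbonyl group, and that carbonyl carries a trifluoromethyl group. C4 is triply bonded to N1, which has a formal plus charge. N1 holds S8, a terminal sulfur with a formal minus charge. In `N#CC[N:6]=[CH2:3]` the nitrogen N6 carries a cyanomethyl group, and its double bond runs to C3, a methylene end with two hydrogens on it. The drawing takes these two partners to `N#CC[N:6]1[S:8][N:1]=[C:4](C(=O)C(F)(F)F)[CH2:3]1`, a five-membered ring. As drawn, from left to right, this step is a 1,3-dipolar cycloaddition of a nitrile sulfide to an imine. This way round is computed here as a rival to the other one; whether partners of these two kinds take it in an experiment is not said here.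

Now read the drawing bond by bond. C4-C3 is a new bond, and S8-N6 is a new bond. C3-N6 drops to a single bond. C4-N1 is drawn triple on the left and double on the right. In the ring, N6 keeps its cyanomethyl group and sits between C3 and S8, while C4 keeps its carbonyl group and sits between C3 and N1. The cyano group and the trifluoromethyl group are drawn alike on both sides.

To follow these atoms along the path, two conventions are needed. Bond orders are Wiberg bond orders in the IAO basis. Unless something else is named, an energy here is an electronic energy at B3LYP-D3(BJ)/def2-SVP in the gas phase, and a barrier is counted from the complex of the two partners.

Take the two new bonds, C4-C3 and S8-N6, on the way up: at 24% of the stretch of the path in which the bonds change the electronic energy at B3LYP-D3(BJ)/def2-SVP in the gas phase is 11.8 kcal/mol above the complex of the two partners, with C4-C3 at 2.27 Å (bond order 0.18), S8-N6 at 2.83 Å (0.12).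

Where does the transition state lie? The transition state lies at 37% of the stretch of the path in which the bonds change.

How high does that point stand? The climb to it comes out as a barrier of 13.5 kcal/mol in electronic energy above the complex of the two partners at B3LYP-D3(BJ)/def2-SVP in the gas phase; beside that stands a barrier of 16.1 kcal/mol in electronic energy above the complex of the two partners at ωB97M-V/def2-TZVP//B3LYP-D3(BJ)/def2-SVP in the gas phase.

How far have the bond changes come at that point? Judged by how far the bond changes have come at the transition state, 32% on average (under 40% early, over 60% late), the transition state is early; the per cent of the stretch says where it lies on the way, which is another measure.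

Along the path the bonds change in one stage.

On the descent, the atoms to read are again those of C4-C3 and S8-N6: at 75% of the stretch of the path in which the bonds change the electronic energy at B3LYP-D3(BJ)/def2-SVP in the gas phase is 4.6 kcal/mol below the complex of the two partners, with C4-C3 at 1.57 Å (bond order 0.91), S8-N6 at 2.34 Å (0.68). The point at 75% of that stretch is not the path's end: its energy stands 21.7 kcal/mol above the minimum at the product end of the path. Overall the calculation gives a reaction energy of -26.3 kcal/mol in electronic energy between the minima at the two ends of the path at B3LYP-D3(BJ)/def2-SVP in the gas phase. This step's reaction energy is better taken from ωB97M-V/def2-TZVP, which on the same geometries gives -39.3 kcal/mol.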